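The question: what becomes of the atoms in `CC(C)O/[C:7]([CH:5]=[CH2:4])=[CH:1]/[C:9](C)=[C:6]=O>>CC(C)O[C:7]1=[CH:5][CH2:4][C:6](=O)[C:9](C)=[CH:1]1`, and what does the reaction energy of this step come to?

The step drawn here, read from left to right, is a six-electron ring closure of a dienylketene to a cyclohexa-2,4-dienone.

On the left, C4 is a bare methylene end carrying two hydrogens, and C6 is the central carbon of the ketene unit, double-bonded to its oxygen. Next to C6 stands C9, which carries a methyl group. Next to C4 stands C5, which carries one hydrogen, and beyond it C7 carries an isopropoxy group. The reactant is an open chain with the methylene end at one terminus and the ketene unit at the other. The product is a ketone with a six-membered ring made of carbon alone.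

The bond that forms is C6-C4, which joins the two ends of the chain, and no bond breaks. C5-C4 drops to a single bond, C1-C7 drops to a single bond, and C6-C9 drops to a single bond. C9-C1 rises to a double bond, and C7-C5 rises to a double bond. On the right, C6 is the carbonyl carbon, bonded to the new ring methylene C4, and the isopropoxy group stands on a ring carbon of a double bond.

Energies, geometries and harmonic frequencies alike come from B3LYP-D3(BJ)/def2-SVP, gas phase; throughout this class one molecule becomes another; both reaction energies are differences between the reactant and the product, each at its lowest located minimum, product side less reactant side; 298.15 K, every species an ideal gas at 1 atm.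

A correction of +3.1 kcal/mol leads from this step's reaction energy of -32.1 kcal/mol in electronic energy to -29.0 kcal/mol in free energy.

This correction is made of +0.8 kcal/mol in zero-point energy and thermal enthalpy and +2.3 kcal/mol in the entropy term.

For the 14,077 computed steps of whatever class in which one molecule becomes another, the largest with 26 non-hydrogen atoms, the middle one of the corrections is 0.0 kcal/mol; four in five stay between -1.7 kcal/mol and +2.8 kcal/mol; a step of an unknown class can go by its electronic reaction energy alone, give or take 2.8 kcal/mol.

Within the class, over 127 counted steps, the correction has its median at +3.4 kcal/mol; +2.6 kcal/mol to +4.3 kcal/mol holds four of five; the step told here stands inside that range.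

On a further step of the class the estimate of the reaction energy in free energy is its electronic reaction energy plus 3.4 kcal/mol, give or take 0.9 kcal/mol (how far that range reaches from its median); a margin here is on the correction alone, not on the reaction energy's own accuracy.

This step by the coarser rule: -32.1 kcal/mol unchanged, against -29.0 kcal/mol from the calculation, a gap of 3.1 kcal/mol, outside that rule's margin of 2.8 kcal/mol.

With the class known, -32.1 kcal/mol plus 3.4 kcal/mol comes to -28.7 kcal/mol, which leaves 0.3 kcal/mol to the computed -29.0 kcal/mol, inside the class's margin of 0.9 kcal/mol; here the class's rule comes nearer.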